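The bonds to make in `CC(C)/[CH:5]=[S+:2]/[O-:4].CC(=O)OCC[C:8]#[CH:1]>>CC(=O)OCC[C:8]1=[CH:1][O:4][S:2][C@@H:5]1C(C)C` are C5-C8 and O4-C1. As drawn, from left to right, this step is a 1,3-dipolar cycloaddition of a sulfine (a thiocarbonyl oxide) to an alkyne. Nothing has to be broken outright as drawn, and the two new bonds are paid for by C5-S2 and C8-C1.

The sulfine has a reacting chain of three atoms: C5, S2 and O4. C5 carries one hydrogen and an isopropyl group and is double-bonded to S2. S2 bears the formal positive charge, and O4, joined to S2 by a single bond, bears the formal negative charge.

The alkyne is terminal. C1 carries a hydrogen, and C8 carries a two-carbon chain that ends in the oxygen of an acetate ester. That ester group is separated from C8 by the two methylene groups, and none of its bonds change as drawn.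

Now the pairing of the ends. C5, the carbon end of the sulfine, joins C8, the alkyne carbon with the chain. O4, the oxygen end, joins C1, the alkyne carbon with the hydrogen. The C5-S2 double bond drops to a single bond, and the C8-C1 triple bond becomes a double bond. S2-O4 is drawn as a single line on both sides.

What is new in the product is a ring of five atoms, with both formal charges gone. C5 is now a stereocentre with one configuration as drawn, and C1 now bears O4 and its hydrogen.

Barriers from the separated molecules, in electronic energy, in the gas phase, on geometries optimised at B3LYP-D3(BJ)/def2-SVP. -0.8 kcal/mol: by so much this step's barrier moves from M06-2X/def2-TZVP, 23.8 kcal/mol, to ωB97M-V/def2-TZVP, 23.0 kcal/mol. That move has a median of -0.5 kcal/mol in its class (511 steps computed alike) and runs from -1.1 kcal/mol to +0.2 kcal/mol in eight of ten: this step lies inside that span. A small median move, -0.5 kcal/mol: on a next step of this class computed alike allow for 0.7 kcal/mol around the barrier at M06-2X/def2-TZVP with the median added: so near the sum came to the barrier at ωB97M-V/def2-TZVP in eight of ten or more of these steps. This step's own sum, 23.3 kcal/mol, misses its barrier at ωB97M-V/def2-TZVP by 0.3 kcal/mol: within the allowance.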